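The reactant `[CH2:1]=[C:6]([CH3:4])/[C:3](C)=[N:9]/N` is a hydrazone. Its imine carbon C3 bears a methyl group and an isopropenyl group, and the imine nitrogen N9 bears an amino group. Within the isopropenyl group the carbon C6 is bonded to C3, to the methyl carbon C4 and, by a double bond, to the methylene carbon C1. Two carbons therefore sit one atom beyond C6, and each can become bonded to N9.

Channel 2 is written `C=[C:6](/[C:3](C)=[N:9]/N)[CH3:4]>>C=[C:6]=[C:3](C)[N:9](N)[CH3:4]`. Here C4-N9 forms and C4-C6 breaks, C3-C6 rises to a double bond and C3-N9 drops to a single bond. The product `C=[C:6]=[C:3](C)[N:9]([CH3:4])N` is an open chain with two cumulated double bonds at C6 and a methyl group on nitrogen.

Channel 1 is written `C[C:6](=[CH2:1])/[C:3](C)=[N:9]/N>>C[C:6]1=[C:3](C)[N:9](N)[CH2:1]1`. Here C1-N9 forms, C6-C1 drops to a single bond, C3-C6 rises to a double bond and C3-N9 drops to a single bond. No bond breaks as drawn. The product `CC1=C(C)N(N)C1` holds a ring of four atoms. In both channels the reacting atoms form a ring of four atoms at the transition state.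

From the structures alone, the forecaster reasoned that both channels share the same attacking nitrogen and would differ only in the carbon it attacks. It reasoned that the ring closure would keep the carbon skeleton intact, making one bond while breaking none. The methyl shift, the forecaster argued, would need a migrating carbon partly bonded to two atoms at once and poorly stabilised. The forecaster thought that the open-chain product would offer nothing to offset the cleavage of a strong carbon-carbon bond. The forecaster expected that channel 1 would have the clearly lower barrier.

For the energies, barriers are counted from the reactant as the data set optimised it on its own; unless something else is named they are given in electronic energy, in the gas phase, at B3LYP-D3/TZVP. The energies are the RGD1 data set's own, at B3LYP-D3/TZVP; the set assigned each saddle point to its reaction with a trained classifier and reports no path followed from any of them at a DFT level; bond orders and charges are ours, at B3LYP-D3(BJ)/def2-SVP on the data set's geometries. On which barrier lies below the other: the blind forecast that channel 1 would have the lower barrier holds: the barrier in electronic energy at B3LYP-D3/TZVP in the gas phase (above the reactant as the data set optimised it on its own) on channel 2, 95.3 kcal/mol, is higher than that on channel 1, 43.7 kcal/mol. In the calculation channel 1 has the lower barrier of the two channels told here, and the barrier in electronic energy at B3LYP-D3/TZVP in the gas phase (above the reactant as the data set optimised it on its own) of channel 2 lies 51.6 kcal/mol above that of channel 1. As to the size of the separation, the blind forecast of 20.0 kcal/mol for the gap by which channel 1 would lie below the other, both barriers taken in electronic energy at B3LYP-D3/TZVP in the gas phase (above the reactant as the data set optimised it on its own), came out 31.6 kcal/mol too small.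

The two product sides can be set beside each other as well: the reaction energy in electronic energy at B3LYP-D3/TZVP in the gas phase (between the molecules of the two sides, each as the data set optimised it on its own) on channel 1, 25.7 kcal/mol, is lower than that on channel 2, 31.4 kcal/mol.

Next comes the picture at each saddle point. For what follows, the bond orders are of Wiberg's kind, in the IAO basis and the charges are IAO charges, at B3LYP-D3(BJ)/def2-SVP on the data set's geometries. As to position, the transition state is central in both channels. For the methyl shift, on average the two forming and breaking bonds stand at 52% of their change in bond order at the transition state of channel 2, and the computed structure has a synchronicity of 0.84 at the transition state of channel 2. The migrating methyl carbon appears there as C4 with a charge of -0.37 e at the transition state of channel 2, next to C6 with a charge of -0.09 e. In the ring closure the attacked methylene carbon appears as C1 with a charge of -0.21 e at the transition state of channel 1. The atom common to both new bonds is the nitrogen: the charge on N9 at the transition state of channel 1, -0.17 e, is more negative than that at the transition state of channel 2, -0.12 e. Does the charge on the nitrogen go along with the barrier here? In this pair the lower barrier in electronic energy at B3LYP-D3/TZVP in the gas phase goes with the more negative charge on N9 at the transition state.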